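`COC[C@@:7]1(C)[CH2:9][N:2]1[N:5]=O`

Two bonds have to break, C7-N2 and C9-N2, and the drawn reaction shows where they sit: `COC[C@@:7]1(C)[CH2:9][N:2]1[N:5]=O>>COC[C:7](C)=[CH2:9].O=[N+:5]=[N-:2]`. C7, C9 and N2 form a three-membered ring, and N2 carries the nitroso group, N5 with its oxygen. N2 departs as part of `[N-:2]=[N+:5]=O`, while C7 and C9 remain in `[CH2:9]=[C:7](C)COC`. C7-C9 rises to a double bond. N2-N5 rises to a double bond as well.

The step drawn here, read from left to right, is a cheletropic loss of nitrous oxide from an N-nitrosoaziridine.

What has to be known before anyone quotes a barrier? How high is the saddle point, and in what kind of energy is that height measured? Does the number stay put when the kind of energy changes? The convention has to come first: barriers are counted from the reactant at its lowest located minimum; unless something else is named they are given in electronic energy, in the gas phase, at ωB97M-V/def2-TZVP//B3LYP-D3(BJ)/def2-SVP. The calculation finds a 25.7 kcal/mol barrier in electronic energy above the reactant at its lowest located minimum at ωB97M-V/def2-TZVP//B3LYP-D3(BJ)/def2-SVP in the gas phase for this saddle point.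

What becomes of that figure once zero-point motion is counted? The step then has a 23.2 kcal/mol barrier in electronic energy with zero-point energy above the reactant at its lowest located minimum at ωB97M-V/def2-TZVP//B3LYP-D3(BJ)/def2-SVP in the gas phase. And what of the thermal terms that enthalpy brings in? Here the step shows a 23.4 kcal/mol barrier in enthalpy above the reactant at its lowest located minimum at ωB97M-V/def2-TZVP//B3LYP-D3(BJ)/def2-SVP in the gas phase.

The quantity that enters a rate constant comes next, the one that stands in its exponent. With every vibration treated as harmonic, the step has a 22.5 kcal/mol barrier in free energy (harmonic, 1 atm) above the reactant at its lowest located minimum at ωB97M-V/def2-TZVP//B3LYP-D3(BJ)/def2-SVP in the gas phase. How much rests on the treatment of the soft vibrations? Handling the low modes after Grimme gives a 22.8 kcal/mol barrier in free energy (low modes after Grimme, 1 atm) above the reactant at its lowest located minimum at ωB97M-V/def2-TZVP//B3LYP-D3(BJ)/def2-SVP in the gas phase.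

One question remains open, that of the standard state. Taken to the other standard state, the harmonic treatment gives a 22.5 kcal/mol barrier in free energy (harmonic, 1 M) above the reactant at its lowest located minimum at ωB97M-V/def2-TZVP//B3LYP-D3(BJ)/def2-SVP in the gas phase. The treatment after Grimme gives a 22.8 kcal/mol barrier in free energy (low modes after Grimme, 1 M) above the reactant at its lowest located minimum at ωB97M-V/def2-TZVP//B3LYP-D3(BJ)/def2-SVP in the gas phase.

Where does the step lead once the saddle point is passed? The path shows a reaction energy in electronic energy between the minima at the two ends of the path at B3LYP-D3(BJ)/def2-SVP in the gas phase that comes to -25.7 kcal/mol. It also shows a reaction energy in electronic energy between the minima at the two ends of the path at ωB97M-V/def2-TZVP//B3LYP-D3(BJ)/def2-SVP in the gas phase that comes to -23.0 kcal/mol.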